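What barrier does the calculation give for the step `CC(Cl)=[C:8]=[O:9].O=[C:7]=[CH:1]C(F)(F)F>>C/C(Cl)=[C:8]1\[O:9][C:7](=O)[C@@H:1]1C(F)(F)F`, and what is to be allowed for on a next step of its class?

In one molecule, the carbon next to C8 bears a methyl group and a chlorine atom, and C8 is doubly bonded to that carbon and to O9. In the other molecule, C1 bears one hydrogen and a trifluoromethyl group and is doubly bonded to C7, and C7 is also doubly bonded to an unlabelled oxygen. Each molecule therefore brings two cumulated double bonds, with C8 and C7 as the central carbons.

The step drawn here, read from left to right, is a [2+2] cycloaddition of two ketenes to a 4-alkylidene beta-lactone (the diketene type).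

Two bonds form. C1-C8 joins the carbon bearing the trifluoromethyl group to C8, the central carbon of the molecule with the chlorine atom, and C7-O9 joins C7, the central carbon of the molecule with the trifluoromethyl group, to the oxygen of the molecule with the chlorine atom. C1-C7 drops to a single bond, and C8-O9 drops to a single bond. The other two double bonds stay as drawn: the one from C8 to the carbon with the methyl group and the chlorine atom, and the one from C7 to its unlabelled oxygen.

The product `C/C(Cl)=[C:8]1\[O:9][C:7](=O)[C@@H:1]1C(F)(F)F` holds a new four-membered ring of three carbons and one oxygen. C8 keeps its exocyclic double bond, drawn with the methyl group cis to O9 and the chlorine atom cis to C1. C7 is now a ring carbonyl carbon, and C1 is a stereocentre bearing its hydrogen and its trifluoromethyl group.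

Gas phase, electronic energies, barriers from the separated molecules; the geometries come from B3LYP-D3(BJ)/def2-SVP. 20.6 kcal/mol at B3LYP-D3(BJ)/def2-SVP, 22.6 kcal/mol at ωB97M-V/def2-TZVP: this step's barrier moves by +2.0 kcal/mol between the two. Among the 266 steps of its class computed alike the median move is +2.4 kcal/mol; between +0.7 kcal/mol and +3.4 kcal/mol lie eight of ten: this step lies inside that span. Add the class's median to a barrier at B3LYP-D3(BJ)/def2-SVP: in eight of ten or more of these steps the sum lay within 1.7 kcal/mol of the barrier at ωB97M-V/def2-TZVP; on a next step of the class allow for as much. This step's own sum, 23.0 kcal/mol, misses its barrier at ωB97M-V/def2-TZVP by 0.4 kcal/mol: within the allowance.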